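Across this step every bond stays in place: the pyrazole ring, its tert-butyl group, the urea link to the naphthalene and the methyl-bearing benzene ring all keep their connections, and start and end are drawn alike: `NC[CH2:6][N:7]([CH3:1])[C:3](=[O:2])[c:5]1cc(-n2c(NC(=O)Nc3cccc4c3cccc4)cc(n2)C(C)(C)C)cc[c:4]1C`. The moving part is read off at the carbonyl: C3 carries O2, the ring carbon C5 and N7, while N7 carries the methyl C1 and the aminoethyl arm beginning at C6. The motion is a rotation around the bond from carbon to nitrogen in a tertiary amide. This answer gives a blind forecast first and then sets the calculation beside it. The origin of the energies and geometries is OrbMol v2, which is a neural network potential.

The forecaster, who had the structures, the kind of step and a remark on the starting form but no number, traced the barrier to the loss of overlap between the N7 lone pair and the carbonyl, and began from a plain dialkyl amide in the gas phase, whose barrier an aryl on C3 would normally lower a little by competing for the carbonyl. It then saw that the methyl at C4 would twist the aryl ring well out of the amide plane, removing most of that competition and leaving the amide resonance nearly intact, which ought to return the barrier toward the plain amide value. The same twist would ease the passage of the nitrogen substituents past the ring face at the saddle, and crowding in the start between a nitrogen substituent and the ring counted only as a small offset. The aminoethyl arm weighed more: with C6 on the side of O2, the terminal amine could fold back and donate a hydrogen bond to O2, stabilising the start with nothing in the gas phase to screen it. At the saddle the oxygen would be a weaker acceptor, though the pyramidal N7 offered a lone pair through which the arm could partly compensate, and the forecaster reckoned on a net increase in the barrier. It also foresaw N7 turning pyramidal and C3-N7 stretching to about single-bond length.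

Set against that reasoning, the calculation reads as follows. The measure is gas-phase electronic energy, from the starting form, unless said otherwise. The turn demands a 17.3 kcal/mol barrier in electronic energy. The barrier is that of one starting conformer. For the barrier in electronic energy the forecast came to 17.5 kcal/mol, 0.2 kcal/mol too high. Thermal terms give a free energy barrier of 17.6 kcal/mol at 298 K and one atmosphere (Grimme's treatment of low modes). End minus start comes to 0.9 kcal/mol in electronic energy, and the two count as level. The free energy of the step at 298 K comes to 1.0 kcal/mol. OrbMol v2 approximates ωB97M-V in def2-TZVPD.

The geometry can now be followed through the three points of the path. C6 and C1 trade places: C6 is on the side of O2 before the turn, C1 after the turn. At the saddle point the dihedral angle O2-C3-N7-C1 comes to 66°; it is about 170° before the turn and about 0° after the turn. At the transition state the dihedral angle O2-C3-N7-C6 comes to -65°; it is about -5° before the turn and about -170° after the turn. At the saddle point both groups on N7 lean toward O2, one on each face of the carbonyl plane. C3-N7 is 1.36 Å before the turn, 1.44 Å at the saddle and 1.36 Å after the turn. The guess for the axis at the transition state, 1.45 Å, lay 0.01 Å too long. The sum of the three bond angles at N7 moves from 360° through about 340° at the saddle to 359°. C5-C3 turns as well on the way. The departure from flat about C5-C3 is about 55° before the turn, about 0° at the saddle and about 65° after the turn. C3-C5 goes from 1.50 Å before the turn to 1.50 Å in the transition structure and to 1.51 Å after the turn. Just one of the two paths over the top was calculated.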